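A: The bonds to be made and broken can be read from `C/[C:5](N)=[CH:9]/[C:4](N)=[C:1](N)N>>C[C:5]1(N)[C:1](N)(N)[C:4](N)=[CH:9]1`. C1-C5 forms and no bond breaks. C1-C4 drops to a single bond, C5-C9 drops to a single bond, and C4-C9 rises to a double bond.

B: What do those four carbons carry?

A: C1 bears two amino groups. C4 bears one amino group. C5 bears one amino group and a methyl group, and C9 bears one hydrogen. On the left the four labelled carbons form an open chain, in the sequence C5, C9, C4, C1. On the right the two ends of that chain are joined, and the drawn product holds a ring of four carbons.

B: So one new bond closes a ring, and three others change their order. That leaves three things open. How high is the barrier? Where on the path does the transition state lie? Do the bonds change in one go or in stages?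

A: We follow the path from the reactant end. The level is B3LYP-D3(BJ)/def2-SVP in the gas phase and the energies are given in electronic energy, unless something else is named; a barrier is counted from the minimum at the reactant end of the path. By bond order is meant the Wiberg bond order in the IAO basis.

B: Which pair of atoms do we watch?

A: C1 and C5, the two atoms of the bond that forms. 2% into the stretch of the path in which the bonds change, the electronic energy at B3LYP-D3(BJ)/def2-SVP in the gas phase stands at 37.1 kcal/mol above the minimum at the reactant end of the path; C1-C5 is 2.61 Å long (bond order 0.09).

B: And the top of the climb, where does it sit?

A: The transition state lies at 48% of the stretch of the path in which the bonds change. The same pair of atoms is the one to look at there. 48% into the stretch of the path in which the bonds change, the electronic energy at B3LYP-D3(BJ)/def2-SVP in the gas phase stands at 49.6 kcal/mol above the minimum at the reactant end of the path; C1-C5 is 2.22 Å long (bond order 0.39).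

B: How high is that as a barrier, and does a second functional give another figure?

A: The calculation gives a barrier of 49.6 kcal/mol in electronic energy above the minimum at the reactant end of the path at B3LYP-D3(BJ)/def2-SVP in the gas phase, and beside it stands a barrier of 50.1 kcal/mol in electronic energy above the minimum at the reactant end of the path at ωB97M-V/def2-TZVP//B3LYP-D3(BJ)/def2-SVP in the gas phase.

B: Does the saddle point lean toward either end, going by the bonds?

A: Judged by how far the bond changes have come, the transition state is central.

B: And the sequence: one go or stages?

A: Along the path the bonds change in one stage. On the new bond itself, C1-C5 reaches half of its change at 54% of the stretch of the path in which the bonds change.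

B: What do C1 and C5 show at the close of that stretch?

A: Look at the same pair once again. 100% into the stretch of the path in which the bonds change, the electronic energy at B3LYP-D3(BJ)/def2-SVP in the gas phase stands at 32.4 kcal/mol above the minimum at the reactant end of the path; C1-C5 is 1.71 Å long (bond order 0.82). At 100% of that stretch the path is not yet at its end: the energy there lies 12.7 kcal/mol above the minimum at the product end of the path. The step has a 19.7 kcal/mol reaction energy in electronic energy between the minima at the two ends of the path at B3LYP-D3(BJ)/def2-SVP in the gas phase.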